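`C/[N:6]=[CH:3]/[CH:1]=[C:8](/c1cccc(F)c1)[O:9][C:2](C)=O`

Look at what sits on the reacting atoms. C2 is the carbonyl carbon of an acetyl group, and it is bonded to O9. O9 stands on C8, which also carries a fluorophenyl ring. At the other end of the chain, N6 bears a methyl group and is double-bonded to C3, and C3 is joined to C1, which is double-bonded to C8. Here is the step as drawn: `C/[N:6]=[CH:3]/[CH:1]=[C:8](/c1cccc(F)c1)[O:9][C:2](C)=O>>C[N:6](/[CH:3]=[CH:1]\[C:8](c1cccc(F)c1)=[O:9])[C:2](C)=O`. As drawn, from left to right, this step is a 1,5-shift of an acyl group from oxygen to nitrogen.

Which bonds change? N6-C2 forms and O9-C2 breaks. Along the chain, N6-C3 drops to a single bond, C1-C8 drops to a single bond, C3-C1 rises to a double bond and C8-O9 rises to a double bond.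

What would you expect from these structures? The forecaster reasoned that turning an enol ester into a ketone would be a large gain. The forecaster argued that an amide should be worth more than an ester. The forecaster thought the imine nitrogen a weak nucleophile and the ester carbonyl a poor target. The forecaster reasoned that the reactant must give up some conjugation to bring N6 over C2. The forecaster assumed that the gas phase would leave the partial charges unaided.

How high is the climb? Energies are given in electronic energy at ωB97M-V/def2-TZVP//B3LYP-D3(BJ)/def2-SVP in the gas phase, unless something else is named, and a barrier is counted from the reactant at its lowest located minimum. The calculation gives a barrier of 10.6 kcal/mol in electronic energy above the reactant at its lowest located minimum at ωB97M-V/def2-TZVP//B3LYP-D3(BJ)/def2-SVP in the gas phase. The blind forecast of 26.0 kcal/mol for the barrier in electronic energy above the reactant at its lowest located minimum at ωB97M-V/def2-TZVP//B3LYP-D3(BJ)/def2-SVP in the gas phase came out 15.4 kcal/mol too high.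

Now change the kind of energy. Next comes a barrier of 10.8 kcal/mol in electronic energy with zero-point energy above the reactant at its lowest located minimum at ωB97M-V/def2-TZVP//B3LYP-D3(BJ)/def2-SVP in the gas phase. Enthalpy shows a barrier of 9.9 kcal/mol in enthalpy above the reactant at its lowest located minimum at ωB97M-V/def2-TZVP//B3LYP-D3(BJ)/def2-SVP in the gas phase. The free energy of activation is the difference in free energy between the saddle point and the reactant, the quantity that enters a rate expression. The harmonic treatment yields a barrier of 13.1 kcal/mol in free energy (harmonic, 1 atm) above the reactant at its lowest located minimum at ωB97M-V/def2-TZVP//B3LYP-D3(BJ)/def2-SVP in the gas phase. Handling the low modes after Grimme leaves you with a barrier of 12.2 kcal/mol in free energy (low modes after Grimme, 1 atm) above the reactant at its lowest located minimum at ωB97M-V/def2-TZVP//B3LYP-D3(BJ)/def2-SVP in the gas phase. Its counterpart at the other standard state is a barrier of 12.2 kcal/mol in free energy (low modes after Grimme, 1 M) above the reactant at its lowest located minimum at ωB97M-V/def2-TZVP//B3LYP-D3(BJ)/def2-SVP in the gas phase.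

What about the level of theory? Keep the geometries and change only the single-point energies. With the saddle point and the minima on both sides kept as optimised at B3LYP-D3(BJ)/def2-SVP, the barrier in electronic energy above the reactant at its lowest located minimum in the gas phase comes to 7.5 kcal/mol at B3LYP-D3(BJ)/def2-SVP, 9.1 kcal/mol at B3LYP-D3(BJ)/6-31G(d), 9.9 kcal/mol at B3LYP-D3(BJ)/def2-TZVP, 9.9 kcal/mol at ωB97X-D/6-311+G(d,p) and 10.6 kcal/mol at ωB97M-V/def2-TZVP.

Now put a continuum around the molecule. Going from the gas phase to the SMD (solvation model based on density) continuum model of toluene at B3LYP-D3(BJ)/def2-SVP, in electronic energy, lowers the barrier, counted from the reactant at its lowest located minimum, by 1.2 kcal/mol. Turning to the second medium, going from the gas phase to the SMD (solvation model based on density) continuum model of acetonitrile at B3LYP-D3(BJ)/def2-SVP, in electronic energy, lowers the barrier, counted from the reactant at its lowest located minimum, by 1.1 kcal/mol.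

Where does the step lead? The path has a reaction energy in electronic energy between the minima at the two ends of the path at ωB97M-V/def2-TZVP//B3LYP-D3(BJ)/def2-SVP in the gas phase that comes to -6.2 kcal/mol. The calculation also finds a reaction energy in electronic energy between the separate, relaxed molecules of the two sides at ωB97M-V/def2-TZVP//B3LYP-D3(BJ)/def2-SVP in the gas phase that comes to -9.5 kcal/mol. The blind forecast of -18.0 kcal/mol for the reaction energy in electronic energy between the separate, relaxed molecules of the two sides at ωB97M-V/def2-TZVP//B3LYP-D3(BJ)/def2-SVP in the gas phase came out 8.5 kcal/mol too low.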